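The case under discussion is drawn as `Cc1csc([C@](C)(c2ncnc3sccc23)[OH:2])n1.Cn1cc[n+:1]([C:9](C)=O)c1.CC(=O)[O-:8]>>Cc1csc([C@](C)(c2ncnc3sccc23)[O:2][C:9](C)=O)n1.CC(=O)[OH:8].Cn1cc[n:1]c1`. In the substrate, O2 carries H2 and stands on a carbon with no hydrogen, which bears a methyl group, a methylthiazole ring and a thienopyrimidine ring system. In the acetyl methylimidazolium, C9 is the carbonyl carbon of the acetyl group: its neighbours are a methyl carbon, a doubly bonded oxygen and N1. The imidazolium is a five-membered ring with two nitrogens; one bears a methyl group, the other the acetyl group. As drawn, N1 carries the formal positive charge. The acetate carries the formal negative charge, written on O8, and its carboxylate carbon bears a methyl group.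

What happens here is an acyl transfer from an acyl imidazolium ion to an alcohol, with a carboxylate taking the proton.

In the products, O2 is bonded to C9 in an acetate ester, the former H2 sits on O8 in acetic acid, and N1 is a neutral ring nitrogen of methylimidazole. The new bonds are O2-C9 and H2-O8; C9-N1 and O2-H2 break.

Several questions are open at this point. How far apart are O2 and C9 at the saddle point? Does H2 stand nearer to O2 or to O8 there? How much of the link between C9 and N1 remains? The answers describe one structure, the saddle point, and they concern that structure alone.

The optimised transition state has O2-C9 measuring 1.99 Å and H2-O8 at 1.02 Å and C9-N1 at 1.50 Å and O2-H2 at 1.58 Å at the saddle. For the breaking bonds, the comparison is O2-H2 measuring 1.00 Å at the path's start and C9-N1 measuring 1.45 Å at the start of the path. For the forming bonds, the comparison is O2-C9 measuring 1.38 Å at the end of the path and H2-O8 measuring 0.97 Å at the product end of the path.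

Lengths are one measure of a bond at this structure, and bond orders are a second. Throughout, Wiberg bond orders come from GFN2-xTB. The new bonds show an O2-C9 bond order of 0.33 at the saddle and an H2-O8 bond order of 0.72. The bonds that break show an O2-H2 bond order of 0.12 and a C9-N1 bond order of 0.84.

The energy of the step remains to be discussed.

Geometries and energies were obtained with OrbMol v2, a neural network potential. The potential approximates ωB97M-V with def2-TZVPD. A small network taught on like steps at the potential's target DFT level adjusted the electronic energies and left the geometries unchanged.

Gas-phase electronic energy is meant, measured from the starting minimum; in that minimum the molecules lie together as a single complex.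

How high does the barrier lie, and what is the balance of the step? The climb to the saddle point is a barrier that comes to 10.8 kcal/mol. For the step as a whole, the computation finds an energy of reaction of -6.9 kcal/mol between the path's two minima, the products lying together as one complex. The barrier is counted from one arrangement and conformer of the partners, and a lower one may exist. Zero-point energy is not part of the electronic energies, and a hydrogen moves in this step. The path ends with the imidazole off the carbon, and a shallow adduct in between cannot be ruled out at the reference level.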